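Let us start with what is drawn on the board. The ylide `C/[N+:5]([CH2-:6])=[CH:7]\C#N` has a methyl group on N5, a bare methylene end at C6 and a cyano group on C7. The alkene `CO[C:2](C)=[CH2:1]` has an unsubstituted methylene at C1, while C2 carries both a methyl and a methoxy group. C7-C1 forms and C6-C2 forms, so a five-membered ring closes, and we arrive at the pyrrolidine `CO[C@:2]1(C)[CH2:1][C@@H:7](C#N)[N:5](C)[CH2:6]1`, whose C2 bears four non-hydrogen neighbours. The approach we consider is the endo one. Endo and exo go by the alkene's methyl group here, and not by its ether group.

What would one say before any number? The forecaster reasoned that the ylide is a high-energy, delocalised species that would give up little on reacting. It expected the climb to be low for that reason, with the geminal substitution at C2 expected to add something on top. For the energy of reaction, the forecaster argued that two new carbon-carbon single bonds should outweigh the lost alkene pi bond and the charge-separated pi system. It thought that the quaternary centre and the lost conjugation of the enol ether would trim that gain slightly.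

Now we need a convention: energies are given in electronic energy at ωB97M-V/def2-TZVP//B3LYP-D3(BJ)/def2-SVP in the gas phase, unless something else is named, and a barrier is counted from the separated molecules. For this saddle point the calculation gives a barrier of 10.7 kcal/mol in electronic energy above the separated molecules at ωB97M-V/def2-TZVP//B3LYP-D3(BJ)/def2-SVP in the gas phase. On the height of the climb, the blind forecast of 13.0 kcal/mol for the barrier in electronic energy above the separated molecules at ωB97M-V/def2-TZVP//B3LYP-D3(BJ)/def2-SVP in the gas phase lies 2.3 kcal/mol over the calculated value. The blind forecast of -46.0 kcal/mol for the reaction energy in electronic energy between the separate, relaxed molecules of the two sides at ωB97M-V/def2-TZVP//B3LYP-D3(BJ)/def2-SVP in the gas phase lies 13.3 kcal/mol over the calculated value.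

We then walk through the kinds of energy. With the vibrational ground level included, going from electronic energy to electronic energy with zero-point energy at B3LYP-D3(BJ)/def2-SVP in the gas phase raises the barrier, counted from the separated molecules, by 1.1 kcal/mol. The enthalpy of activation is the difference in heat content between the saddle point and the reactants, thermal terms included, at the chosen temperature. Here going from electronic energy to enthalpy at B3LYP-D3(BJ)/def2-SVP in the gas phase moves the barrier, counted from the separated molecules, by 0.6 kcal/mol, which counts as about the same. Turning to free energy, we obtain a barrier of 24.3 kcal/mol in free energy (harmonic, 1 atm) above the separated molecules at ωB97M-V/def2-TZVP//B3LYP-D3(BJ)/def2-SVP in the gas phase. Treating the low modes differently, we have a barrier of 25.0 kcal/mol in free energy (low modes after Grimme, 1 atm) above the separated molecules at ωB97M-V/def2-TZVP//B3LYP-D3(BJ)/def2-SVP in the gas phase. Changing the standard state as well leaves us with a barrier of 23.1 kcal/mol in free energy (low modes after Grimme, 1 M) above the separated molecules at ωB97M-V/def2-TZVP//B3LYP-D3(BJ)/def2-SVP in the gas phase.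

Finally we keep the geometries and change the level: on the geometries optimised at B3LYP-D3(BJ)/def2-SVP, the saddle point's and those of the minima on both sides, the barrier in electronic energy above the separated molecules in the gas phase comes to 7.5 kcal/mol at B3LYP-D3(BJ)/def2-SVP, 8.8 kcal/mol at M06-2X/def2-SVP, 6.6 kcal/mol at PBE0-D3(BJ)/def2-SVP and 10.7 kcal/mol at ωB97M-V/def2-TZVP. Taking the geometry's own level as reference, set against B3LYP-D3(BJ)/def2-SVP, M06-2X/def2-SVP//B3LYP-D3(BJ)/def2-SVP raises the barrier, counted from the separated molecules, by 1.3 kcal/mol, both in electronic energy in the gas phase. For the remaining functional, set against B3LYP-D3(BJ)/def2-SVP, PBE0-D3(BJ)/def2-SVP//B3LYP-D3(BJ)/def2-SVP moves the barrier, counted from the separated molecules, by 0.9 kcal/mol, which counts as about the same, both in electronic energy in the gas phase.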